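The bonds to account for in `F[C:6]1=[CH:5][CH2:2][N:9]=[N:8][C@H:7]1c1ccccc1>>F/[C:6]([CH:5]=[CH2:2])=[CH:7]/c1ccccc1.[N:9]#[N:8]` are two that break, C2-N9 and C7-N8, and four that change order, C2-C5, C6-C7, N8-N9 and C5-C6.

As drawn, from left to right, this step is a retro-Diels-Alder loss of dinitrogen from a 3,6-dihydropyridazine to a diene.

The reactant `F[C:6]1=[CH:5][CH2:2][N:9]=[N:8][C@H:7]1c1ccccc1` is a ring of six atoms: C6, C5, C2, N9, N8 and C7, in that order around the ring. Four of these are carbon and two are nitrogen. The two nitrogens stand next to each other, joined by the double bond N8-N9, and the ring holds another double bond, C5-C6, on the carbon side. C6 carries the fluorine atom and C5 one hydrogen. C2 is a methylene carbon with two hydrogens, bonded to N9. C7 bears the phenyl group and one hydrogen, is bonded to N8 and to C6, and is the one stereocentre of the molecule. N8 and N9 carry no substituent. The fluorine and the phenyl group therefore stand on neighbouring ring carbons, C6 and C7.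

N8 and N9 leave as dinitrogen, `[N:9]#[N:8]`, with N8-N9 rising to a triple bond. The carbon part is the open-chain diene `[CH2:2]=[CH:5]/[C:6](F)=[CH:7]\c1ccccc1`: C2-C5 rises to a double bond, C6-C7 rises to a double bond, and C5-C6 drops to a single bond. C2 is now the methylene end of a vinyl group, and C7 is no longer a stereocentre. As drawn, the fluorine and the phenyl group lie on opposite sides of C6-C7.

On geometries from B3LYP-D3(BJ)/def2-SVP throughout: electronic energies in the gas phase, with barriers from the reactant at its lowest located minimum.

Between B3LYP/def2-SVP and B3LYP-D3(BJ)/def2-SVP this step's barrier moves by -0.6 kcal/mol: from 8.8 kcal/mol to 8.2 kcal/mol.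

That move has a median of -0.2 kcal/mol in its class (326 steps computed alike) and runs from -0.8 kcal/mol to +0.4 kcal/mol in eight of ten: this step lies inside that span.

A small median move, -0.2 kcal/mol: on a next step of this class computed alike allow for 0.6 kcal/mol around the barrier at B3LYP/def2-SVP with the median added: so near the sum came to the barrier at B3LYP-D3(BJ)/def2-SVP in eight of ten or more of these steps.

On this step itself 8.8 kcal/mol with the median added gives 8.6 kcal/mol, 0.4 kcal/mol from the 8.2 kcal/mol at B3LYP-D3(BJ)/def2-SVP: within that allowance.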